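How does this four-membered ring lose carbon dioxide, and which bonds change on the way?

Take the step as drawn, `O=[N+:2]([C:8]1([C:3](=[O:1])[O-:5])CC(c2ccco2)(c2ccco2)C1)[O-:7]>>[O:1]=[C:3]=[O:5].[O-][N+:2](=[C:8]1CC(c2ccco2)(c2ccco2)C1)[O-:7]`: C3-C8 has to break, and no new bond has to be made.

The step drawn here, read from left to right, is a loss of carbon dioxide from a nitroacetate anion.

Now read the left side atom by atom. C8 is a carbon of a four-membered ring. Count the ring: C8, a methylene carbon, the carbon with the two furan rings, a second methylene carbon, and back to C8. C8 has four neighbours and no hydrogen. Two of those neighbours are ring carbons. The other two are N2 of the nitro group, which also holds O7, and C3 of the carboxylate, which holds O1 and O5. O5 carries a formal negative charge.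

Then read the right side. C3 has left with O1 and O5 as carbon dioxide, and O5-C3 rises to a double bond. C8 remains in the four-membered ring with three neighbours, and C8-N2 rises to a double bond. N2 now holds two oxygens with formal negative charges, O7 among them. The two furan rings and both methylene carbons appear unchanged on this side.

That is what the drawing gives. What the energy does along the way takes a calculation, and two conventions come with it.

The bond orders are of Wiberg's kind, in the IAO basis and the charges are IAO charges.

Unless something else is named, an energy here is an electronic energy at B3LYP-D3(BJ)/ma-def2-SVP (with p functions on hydrogen) in a conductor-like polarizable continuum model of water and a barrier is counted from the minimum at the reactant end of the path; the geometries were optimised in that medium too.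

Watch C3 and C8, the atoms of the breaking bond: the point at 1% of the stretch of the path in which the bonds change has an electronic energy at B3LYP-D3(BJ)/ma-def2-SVP (with p functions on hydrogen) in a conductor-like polarizable continuum model of water of 4.1 kcal/mol above the minimum at the reactant end of the path, with 1.68 Å for C3-C8 (bond order 0.78).

Where along the stretch does C3-C8 reach its halfway mark? C3-C8 is half changed at 44% of the stretch of the path in which the bonds change.

Where does the transition state lie? The transition state is reached at 67% of that stretch. Judged by how far the bond change has come at the transition state, 76% (under 40% early, over 60% late), the transition state is late; the per cent of the stretch says where it lies on the way, which is another measure.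

How high is it? The calculation finds a barrier of 16.3 kcal/mol at B3LYP-D3(BJ)/ma-def2-SVP (with p functions on hydrogen) in a conductor-like polarizable continuum model of water, in electronic energy, above the minimum at the reactant end of the path. Beside it stands a barrier of 20.4 kcal/mol at ωB97M-V/def2-TZVP//B3LYP-D3(BJ)/ma-def2-SVP (with p functions on hydrogen) in a conductor-like polarizable continuum model of water, in electronic energy, above the minimum at the reactant end of the path.

The path has a single stage.

Back to C3 and C8 once more: the point at 97% of the stretch of the path in which the bonds change has an electronic energy at B3LYP-D3(BJ)/ma-def2-SVP (with p functions on hydrogen) in a conductor-like polarizable continuum model of water of 14.4 kcal/mol above the minimum at the reactant end of the path, with 2.59 Å for C3-C8 (bond order 0.05).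

From the point at 97% of that stretch the energy has 2.5 kcal/mol yet to fall to the minimum at the product end of the path.

The step carries an 11.9 kcal/mol reaction energy at B3LYP-D3(BJ)/ma-def2-SVP (with p functions on hydrogen) in a conductor-like polarizable continuum model of water, in electronic energy, between the minima at the two ends of the path.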